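In `C/[N:6]=[C:3](\C)[O:7][c:8]1ccccc1>>C[N:6]([C:3](C)=[O:7])[c:8]1ccccc1`, a methyl group sits on N6, another methyl group sits on C3, and a phenyl ring is attached through C8 to O7. The step drawn here, read from left to right, is a Chapman rearrangement. The reactant is a phenyl imidate. C3 bears its methyl group, a single bond to O7 and a double bond to N6, while N6 bears only C3 and its methyl group. The atoms N6, C3, O7 and C8 make up an open chain of four atoms, joined in that order, and N6 and C8 share no bond in the reactant. The phenyl ring has six carbons as drawn and carries a single substituent. Neither structure as drawn has a formal charge, and both sides hold the same atoms, so the step is an isomerisation with one molecule on each side. The phenyl group migrates from O7 to N6: C8-N6 is the new bond, and C8-O7 breaks. In the same step, O7-C3 rises to a double bond and C3-N6 drops to a single bond. No carbon-hydrogen bond forms or breaks, and neither methyl group changes its point of attachment. What is new in the product is an amide group: N6 now bears three carbons, namely C3, C8 and its methyl group, and O7 is now bonded to C3 alone. Counted from the reactant at its lowest located minimum: electronic energies, gas phase, geometries from B3LYP-D3(BJ)/def2-SVP throughout. This step's barrier is 41.0 kcal/mol at B3LYP/def2-SVP and 40.8 kcal/mol at B3LYP-D3(BJ)/def2-SVP: it moves by -0.2 kcal/mol. Its class, 102 steps computed alike, has a median of -0.3 kcal/mol for that change, with eight of ten from -1.2 kcal/mol to +0.2 kcal/mol: this step lies inside that span. The class's median move, -0.3 kcal/mol, is small: what counts on a next step of this class computed alike is the allowance: the barrier at B3LYP/def2-SVP with the median added came within 0.9 kcal/mol of the barrier at B3LYP-D3(BJ)/def2-SVP in eight of ten or more of these steps. Held against this step: the sum, 40.7 kcal/mol, lies 0.1 kcal/mol from the barrier at B3LYP-D3(BJ)/def2-SVP, 40.8 kcal/mol: inside the allowance.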